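On seeing the two reactants, the forecaster pictured a four-centre exchange in which one bond of the amidine would be handed across the triple bond of the ynamine. The structures themselves say what must change. In `[H]/N=[C:5](/C)[NH2:4]` the carbon C5 carries a methyl group, an imine nitrogen and the amino nitrogen N4. In `C[C:3]#[C:6]N` the carbon C3 bears a methyl group and C6 bears an amino group. In the product `[H]/N=[C:5](C)/[C:6](N)=[C:3](/C)[NH2:4]` the bond C5-C6 forms, the bond N4-C3 forms and the bond C5-N4 breaks. The reacting atoms make a ring of four at the transition state, and the product side is one molecule.

The forecaster reasoned that the amino group of the ynamine should push electron density onto C3 and leave C6 comparatively poor in it. It reasoned that C5 would itself be poor in electrons and that N4 would be the donor. The pairing demanded by the step should therefore be the inverse of the natural one, in the forecaster's view. The forecaster argued that breaking the amidine carbon-nitrogen bond would cost part of the delocalisation over the nitrogen-carbon-nitrogen unit. Overlap in so small a ring was expected to be poor, so the forecaster expected a high barrier. The product was expected to lie below the reactants. From a high barrier joined to an energy-releasing step the forecaster concluded that the transition state should be central. It expected the amidine bond to be strongly stretched there, and it guessed that the new nitrogen-carbon contact would be somewhat longer still.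

The geometry comes before any energy. The saddle point of the calculation shows lengths of 1.72 Å for C5-C6 and 2.06 Å for N4-C3 and 1.53 Å for C5-N4 at the transition state. Of the two bonds to N4, C5-N4 at the transition state, 1.53 Å, is shorter than N4-C3, 2.06 Å. A word on definitions is needed at this point: bond orders are Wiberg bond orders in the IAO basis and charges are IAO charges, at B3LYP-D3(BJ)/def2-SVP on the data set's geometries. For the carbon-carbon contact the calculation gives a bond order of 0.62 for C5-C6 at the transition state, and for the amidine bond it gives a bond order of 0.86 for C5-N4. On how far each has come: C5-C6 has made 60% of its change in bond order, and N4-C3 has made 32% of its change in bond order. For the bond that is given up, C5-N4 has made 26% of its change in bond order. Between the two new bonds, at the transition state, N4-C3 is less advanced than C5-C6. As a single figure for the ring, on average the three forming and breaking bonds stand at 39% of their change in bond order at the transition state. The former triple bond is described in the calculation by a bond order of 1.92 for C6-C3.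

The energies need their convention stated: unless something else is named, an energy here is an electronic energy at B3LYP-D3/TZVP in the gas phase, and a barrier is counted from the separate reactants, each as the data set optimised it on its own. The energies are the RGD1 data set's own, at B3LYP-D3/TZVP; the set assigned the saddle point to this reaction with a trained classifier and reports no path followed from it at a DFT level; bond orders and charges are ours, at B3LYP-D3(BJ)/def2-SVP on the data set's geometries. What is and is not shown about the tie between this saddle point and the two sides is contained in that statement. For the forward step the calculation gives a 51.9 kcal/mol barrier in electronic energy at B3LYP-D3/TZVP in the gas phase (above the separate reactants, each as the data set optimised it on its own). The balance between the two sides is given as a reaction energy of -28.7 kcal/mol in electronic energy at B3LYP-D3/TZVP in the gas phase (between the molecules of the two sides, each as the data set optimised it on its own). For the back reaction the calculation gives a reverse barrier of 80.5 kcal/mol in electronic energy at B3LYP-D3/TZVP in the gas phase (above the product as the data set optimised it on its own).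

The verdicts can now be taken item by item. On the height of the barrier, the blind forecast of 42.0 kcal/mol for the barrier in electronic energy at B3LYP-D3/TZVP in the gas phase (above the separate reactants, each as the data set optimised it on its own) came out 9.9 kcal/mol too low. On the new nitrogen-carbon contact, the blind forecast of 2.05 Å for N4-C3 at the transition state came out 0.01 Å too short, which counts as a hit. On the amidine bond, the forecast of 1.95 Å for C5-N4 came out 0.42 Å too long. On the look of the saddle point, the blind forecast that the transition state would be central does not hold: this is an early transition state.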